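`CO[C@@H]1[C@@H](C=O)[C@@:2]2(C)[N:3]=[CH:1][C@@H:4]1[N:7]=[N:8]2`

C2 of the reactant carries a methyl group and C4 a hydrogen, the ring carbon next to C2 bears a formyl group, and the ring carbon next to C4 bears a methoxy group, as the reaction drawn here has it: `CO[C@@H]1[C@@H](C=O)[C@@:2]2(C)[N:3]=[CH:1][C@@H:4]1[N:7]=[N:8]2>>CO[C@@H]1[C@@H](C=O)[C:2](C)=[N:3][CH:1]=[CH:4]1.[N:7]#[N:8]`. As drawn, from left to right, this step is a retro-Diels-Alder loss of dinitrogen from the bicyclic adduct of an azine and an alkene.

The reactant, `CO[C@H]1[C@@H:4]2[CH:1]=[N:3][C@@:2](C)([N:8]=[N:7]2)[C@@H]1C=O`, has C2 and C4 as its bridgeheads, linked by N3 and C1, by N8 and N7, and by the two substituted carbons just named. N3 is double-bonded to C1, and N8 to N7. C1 carries a hydrogen, while N3, N7 and N8 carry no substituent.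

Two molecules stand on the product side. One is dinitrogen, `[N:7]#[N:8]`, made up of N7 and N8. The other, `CO[C@H]1C=CN=C(C)[C@@H]1C=O`, is a monocycle: a six-membered ring of five carbons and one nitrogen.

The bonds C2-N8 and N7-C4 break. No pair of atoms is newly joined on the product side. Between atoms already joined, C2-N3 rises to a double bond, C1-N3 drops to a single bond, C4-C1 rises to a double bond, and N8-N7 rises to a triple bond. In the product C2 has N3 as its one nitrogen neighbour, and C4 has none.

By reaction energy is meant the difference between the separate, relaxed molecules of the two sides; all energies are electronic energies in the gas phase; both levels are run on one set of geometries, from B3LYP-D3(BJ)/def2-SVP. For this step the calculation gives a reaction energy of -31.7 kcal/mol at B3LYP-D3(BJ)/def2-SVP and of -38.1 kcal/mol at B3LYP-D3(BJ)/def2-TZVP: the reaction energy shifts by -6.4 kcal/mol. Over 538 counted steps of this class, the shift has a median of -5.9 kcal/mol, eight of ten from -6.4 kcal/mol to -5.3 kcal/mol; this step is among those counted and lies at the lower end of that span. As to a further step of the class, take 5.9 kcal/mol off the value at B3LYP-D3(BJ)/def2-SVP, and the result estimates that step's reaction energy at B3LYP-D3(BJ)/def2-TZVP, usually to within 0.6 kcal/mol, as far as that span reaches from the median; such a margin covers the move from one level to the other and says nothing of the error left at the second. Applied to this step, the rule turns -31.7 kcal/mol into -37.6 kcal/mol (less 5.9 kcal/mol); at B3LYP-D3(BJ)/def2-TZVP the calculation gives -38.1 kcal/mol, a gap of 0.5 kcal/mol, inside the margin.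

How often such an estimate holds was counted on some computed cases of the class; for further cases it may hold less often.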